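In `CCC[CH2:3][C:8][O:4]C>>CCC/[CH:3]=[CH:8]/[O:4]C`, the divalent carbon C8 of the reactant carries two groups: a methoxy group through O4 and a butyl chain through C3. The step drawn here, read from left to right, is a 1,2-shift of hydrogen in a singlet carbene. The reactant is butyl(methoxy)carbene, `CCC[CH2:3][C:8][O:4]C`: C8 has one bond to C3 and one to O4, and it bears no hydrogen. C3 is the methylene carbon of the chain, directly next to C8. Besides C8 it bears H3, a further hydrogen and the propyl remainder of the chain. O4 links C8 to a methyl group. Neither structure has a ring or a formal charge, and the two are isomers, with the same atoms on both sides of the arrow. The heavy-atom skeleton stays connected in the same order, carbon chain, C8, O4, methyl group. H3 is the one atom that changes its partner. The H3-C3 bond breaks, and the new H3-C8 bond forms, so the hydrogen passes between two neighbouring carbons. C3-C8, a single bond in the reactant, rises to a double bond. C8-O4 is drawn as a single bond on both sides of the arrow. The three remaining carbons of the chain and the methyl group on O4 appear in none of these bond changes. The product, `CCC/[CH:3]=[CH:8]/[O:4]C`, is an enol ether: C8 now bears the former H3 and O4, C3 bears the propyl group and one hydrogen, and the propyl and methoxy groups stand trans across the new double bond as drawn. Electronic energies in the gas phase, barriers from the reactant at its lowest located minimum; both levels on geometries from B3LYP-D3(BJ)/def2-SVP. 20.7 kcal/mol at B3LYP-D3(BJ)/def2-SVP, 21.5 kcal/mol at ωB97M-V/def2-TZVP: this step's barrier moves by +0.8 kcal/mol between the two. Among the 117 steps of its class computed alike the median move is +0.8 kcal/mol; between -0.7 kcal/mol and +2.2 kcal/mol lie eight of ten: this step lies inside that span. Add the class's median to a barrier at B3LYP-D3(BJ)/def2-SVP: in eight of ten or more of these steps the sum lay within 1.5 kcal/mol of the barrier at ωB97M-V/def2-TZVP; on a next step of the class allow for as much. On this step itself 20.7 kcal/mol with the median added gives 21.5 kcal/mol, 0.0 kcal/mol from the 21.5 kcal/mol at ωB97M-V/def2-TZVP: within that allowance; with nothing added the two barriers lie 0.8 kcal/mol apart; this step is one of the 117 steps counted.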